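`CC[N+:1](=[CH2:4])[O-:3].C[C:2]([N+](=O)[O-])=[CH2:8]>>CC[N:1]1[CH2:4][C@:2](C)([N+](=O)[O-])[CH2:8][O:3]1`

`COC(=O)C[N+:1](=[CH2:4])[O-:3].C[C:2]([N+](=O)[O-])=[CH2:8]>>COC(=O)C[N:1]1[CH2:4][C@@:2](C)([N+](=O)[O-])[CH2:8][O:3]1`

The two reactions shown share their class: either one, taken from left to right as drawn, is a 1,3-dipolar cycloaddition of a nitrone to an alkene.

The ethyl member and the (methoxycarbonyl)methyl member have the same alkene on the left-hand side: C2 carries a methyl group and a nitro group and is double-bonded to the methylene carbon C8. The other molecule on that side is in each case a nitrone, whose positively charged N1 is double-bonded to the methylene carbon C4 and singly bonded to the negatively charged O3. The right-hand side of each member is one molecule, a five-membered ring running N1, C4, C2, C8, O3 and back to N1, and N1 and O3 carry no formal charge there. The new bonds, the same in both members, are C4-C2 and O3-C8. C4-N1 drops to a single bond, and C2-C8 drops to a single bond. The one group that is changed is the substituent on N1: an ethyl group in the ethyl member, a (methoxycarbonyl)methyl group in the (methoxycarbonyl)methyl member. On the left-hand side it sits on the nitrone nitrogen N1, and on the right-hand side on the ring nitrogen N1, so on each side it stands on an atom whose bond to C4 changes. Its ester group stands one carbon away from N1.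

The four reaction energies are electronic energies, computed for the gas phase; the same structures, those optimised at B3LYP-D3(BJ)/def2-SVP, are used at both levels; a difference of 1.0 kcal/mol or less is too close to call; above that, the lower reaction energy is the more negative or less positive one; for both members the reaction energy is taken between the separate, relaxed molecules of the two sides, right-hand side less left-hand side.

At M06-2X/def2-TZVP the reaction energy of the ethyl member is -32.5 kcal/mol and that of the (methoxycarbonyl)methyl member -36.0 kcal/mol; the (methoxycarbonyl)methyl member's reaction energy is the lower of the two, by 3.5 kcal/mol.

Taken at ωB97M-V/def2-TZVP, the reaction energy is -33.7 kcal/mol in the ethyl member's case and -37.2 kcal/mol in the (methoxycarbonyl)methyl member's; the difference comes to 3.5 kcal/mol, and the lower value belongs to the (methoxycarbonyl)methyl member.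

The (methoxycarbonyl)methyl member's reaction energy less the ethyl member's equals the energy of an exchange on paper, in which the (methoxycarbonyl)methyl member's reaction runs forwards and the ethyl member's backwards.

From M06-2X/def2-TZVP to ωB97M-V/def2-TZVP, -1.2 kcal/mol is the shift of the ethyl member's reaction energy and -1.2 kcal/mol that of the (methoxycarbonyl)methyl member's; the difference is -3.5 kcal/mol both times: unchanged to the tenth.

In this class, where 278 pairs of 342 reactions are counted, the median sizes are 1.5 kcal/mol for the shift of a reaction energy and 0.4 kcal/mol for the change of a difference; in eight pairs out of ten the change stays at 0.6 kcal/mol or less; ranking is possible at M06-2X/def2-TZVP for 182 pairs: at ωB97M-V/def2-TZVP the ranking comes out the same in 168, opposite in none, too close to call in 14; this pair was itself counted.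

If the pair is a new one of this class, estimate the difference at ωB97M-V/def2-TZVP by the one at M06-2X/def2-TZVP; eight times out of ten the two lie within 0.6 kcal/mol; the lower member stays the lower in 168 of 182 pairs that can be ranked; for a single reaction energy the median shift is 1.5 kcal/mol, two times the difference's 0.4 kcal/mol or more; the 0.6 kcal/mol reflects how the differences scatter, not how accurate either level is.

In this pair the difference is the same to the tenth at both settings, within the rule's 0.6 kcal/mol; the ranking is the same both times: the (methoxycarbonyl)methyl member lies lower at M06-2X/def2-TZVP and at ωB97M-V/def2-TZVP.

How often such an estimate holds was counted on some computed cases of the class; for further cases it may hold less often.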